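I start from the drawing: `COC[N:8]=[N+:6]=[N-:9].FC(F)C[C:2]#[CH:3]>>COC[n:8]1[n:6][n:9][c:2](CC(F)F)[cH:3]1`. Two bonds have to be made, N8-C3 and N9-C2. No bond has to break outright. N8 carries the methoxymethyl group. N6 is the middle nitrogen of the azide, and N9 is its end. C3 is the alkyne carbon with the hydrogen, and C2 is the alkyne carbon with the chain that ends in two fluorines. So N8 ends up joined to the carbon with the hydrogen, and N9 to the carbon with the chain. C3-C2 is a triple bond on the left and a ring bond on the right. The product holds a five-membered ring of N8, N6, N9, C2 and C3.

The step drawn here, read from left to right, is a 1,3-dipolar cycloaddition of an azide to an alkyne.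

At the saddle point the reacting atoms form a ring of five atoms. That saddle point and the minima on both sides were optimised at B3LYP-D3(BJ)/def2-SVP. Every other level here is a single point on those structures. How high is the barrier at the geometry's own level? What does each other level do to that number? I settle the convention now: unless something else is named, barriers are counted from the separated molecules and given in electronic energy, in the gas phase, at B3LYP-D3(BJ)/def2-SVP.

I take the shifts one level at a time. I begin with the level whose name shares its functional with the geometry's own level.

With B3LYP-D3(BJ)/def2-SVP as the reference, B3LYP/6-31G(d)//B3LYP-D3(BJ)/def2-SVP gives a barrier, counted from the separated molecules, that is 5.3 kcal/mol higher, in electronic energy in the gas phase (this shift includes the effect of dropping the dispersion correction).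

Now I change the functional and the basis set.

With B3LYP-D3(BJ)/def2-SVP as the reference, PBE0-D3(BJ)/def2-TZVP//B3LYP-D3(BJ)/def2-SVP gives a barrier, counted from the separated molecules, that is 3.4 kcal/mol higher, in electronic energy in the gas phase.

One more functional remains, on that same basis set.

With B3LYP-D3(BJ)/def2-SVP as the reference, M06-2X/def2-TZVP//B3LYP-D3(BJ)/def2-SVP gives a barrier, counted from the separated molecules, that is 8.5 kcal/mol higher, in electronic energy in the gas phase.

Now I want the barriers themselves, in the same order. This saddle point carries a 13.0 kcal/mol barrier at B3LYP-D3(BJ)/def2-SVP in the gas phase, in electronic energy, above the separated molecules. The next single point yields an 18.3 kcal/mol barrier at B3LYP/6-31G(d)//B3LYP-D3(BJ)/def2-SVP in the gas phase, in electronic energy, above the separated molecules. Then I write down a 16.4 kcal/mol barrier at PBE0-D3(BJ)/def2-TZVP//B3LYP-D3(BJ)/def2-SVP in the gas phase, in electronic energy, above the separated molecules. The last of the four is a 21.5 kcal/mol barrier at M06-2X/def2-TZVP//B3LYP-D3(BJ)/def2-SVP in the gas phase, in electronic energy, above the separated molecules.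

What about the two ends of the step, the azide and the alkyne on one side and the ring on the other? I keep the same order of levels. I start with a reaction energy of -76.7 kcal/mol at B3LYP-D3(BJ)/def2-SVP in the gas phase, in electronic energy, between the separate, relaxed molecules of the two sides. Next I note a reaction energy of -72.2 kcal/mol at B3LYP/6-31G(d)//B3LYP-D3(BJ)/def2-SVP in the gas phase, in electronic energy, between the separate, relaxed molecules of the two sides. Then comes a reaction energy of -78.9 kcal/mol at PBE0-D3(BJ)/def2-TZVP//B3LYP-D3(BJ)/def2-SVP in the gas phase, in electronic energy, between the separate, relaxed molecules of the two sides. I close the list with a reaction energy of -72.7 kcal/mol at M06-2X/def2-TZVP//B3LYP-D3(BJ)/def2-SVP in the gas phase, in electronic energy, between the separate, relaxed molecules of the two sides.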